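`O=[c:8]1[o:1][c:6](C2OCCO2)[n:7][s:5]1>>O=[C:8]=[O:1].C1COC([C:6]#[N+:7][S-:5])O1`

`O=[c:8]1[o:1][c:6](-c2ccc(Cl)cc2)[n:7][s:5]1>>O=[C:8]=[O:1].Clc1ccc([C:6]#[N+:7][S-:5])cc1`

Read from left to right, both reactions drawn here are of one class: each is a loss of carbon dioxide from a 1,3,4-oxathiazol-2-one to a nitrile sulfide.

What stays the same in both reactions is the heterocycle and what happens to it. Each reactant is a five-membered ring of one sulfur, one nitrogen, one oxygen and two carbons, and one of those carbons carries a carbonyl oxygen outside the ring. Going round the ring, S5 is bonded to N7, N7 to C6, C6 to O1, O1 to C8, and C8 back to S5. Two ring bonds break, C6-O1 and S5-C8, and the drawing shows no new bond between atoms that were apart. C8 departs with O1 and its carbonyl oxygen as carbon dioxide. C6, N7 and S5 stay joined as a chain, drawn with a triple bond between C6 and N7, a positive formal charge on N7 and a negative one on S5.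

The one group that differs sits on C6, an atom that loses its bond to O1. In the 1,3-dioxolan-2-yl member that group is a saturated five-membered ring with two oxygens, attached through the carbon between them. In the 4-chlorophenyl member it is a benzene ring with chlorine opposite the point of attachment. Each group stays attached and appears on the nitrile sulfide, the second product beside carbon dioxide.

The energies in both media rest on the geometries optimised in the gas phase; at 1.0 kcal/mol or less a gap counts as too close to call; the numbers compared are electronic energies at B3LYP-D3(BJ)/def2-SVP; the zero of both barriers is the reactant at its lowest located minimum.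

In the gas phase the calculation gives 37.1 kcal/mol for the 1,3-dioxolan-2-yl member and 34.2 kcal/mol for the 4-chlorophenyl member: the 4-chlorophenyl member has the lower barrier, by 2.9 kcal/mol.

For the 1,3-dioxolan-2-yl member the barrier in a conductor-like polarizable continuum model of acetonitrile is 35.6 kcal/mol, for the 4-chlorophenyl member it is 33.1 kcal/mol; the gap is 2.5 kcal/mol, and the lower barrier is the 4-chlorophenyl member's.

The 1,3-dioxolan-2-yl member's barrier moves by -1.5 kcal/mol from the gas phase to the conductor-like model of acetonitrile, the 4-chlorophenyl member's by -1.1 kcal/mol; the gap, the 4-chlorophenyl member's barrier less the 1,3-dioxolan-2-yl member's, goes from -2.9 kcal/mol to -2.5 kcal/mol: a move of 0.4 kcal/mol.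

Over 189 counted pairs, made of 157 reactions of this class, the same change of medium moves a barrier by 1.1 kcal/mol in the median and a pair's gap by 0.5 kcal/mol, sizes without sign; eight of ten gaps move by 1.3 kcal/mol or less; where the gap is called in the gas phase, in 73 pairs, the order holds in the conductor-like model of acetonitrile in 51, turns in none and is too close to call in 22; this pair is among those counted.

For a further pair of this class, carry the gap over from the gas phase to the conductor-like model of acetonitrile unchanged and allow 1.3 kcal/mol, which covers eight cases of ten; against a gap's 0.5 kcal/mol, a barrier's own median move is 1.1 kcal/mol: twice as much or more; what is counted is what the change of medium does to a pair's gap, not the error of the continuum model.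

Worked on this pair: a move of 0.4 kcal/mol, within the allowance of 1.3 kcal/mol; the 4-chlorophenyl member has the lower barrier in the gas phase and in the conductor-like model of acetonitrile alike: the order holds.

How often such an estimate holds was counted on some computed cases of the class; for further cases it may hold less often.

B3LYP-D3(BJ)/def2-SVP puts the gas-phase barriers too low: on the same geometries ωB97M-V/def2-TZVP gives 44.4 kcal/mol for the 1,3-dioxolan-2-yl member and 42.0 kcal/mol for the 4-chlorophenyl member.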